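`Fc1ccc([N:7]=[N+:1]=[N-:3])cc1.Cl[C:8]#[CH:5]`

In the azide, N7 carries the fluorinated aryl ring, N1 stands in the middle and N3 is the bare end of the chain. In the alkyne, C8 bears the chlorine and C5 bears a hydrogen. The step as drawn is `Fc1ccc([N:7]=[N+:1]=[N-:3])cc1.Cl[C:8]#[CH:5]>>Fc1ccc(-[n:7]2[n:1][n:3][cH:5][c:8]2Cl)cc1`.

As drawn, from left to right, this step is a 1,3-dipolar cycloaddition of an azide to an alkyne.

Which bonds must change? Two bonds form, N7-C8 and N3-C5. N7, N1, N3, C5 and C8 thus close a ring of five atoms, with the chlorine on C8 and the aryl ring on N7 as neighbours.

What should the barrier depend on? The forecaster reasoned that bending both partners into the cyclic transition structure would be the main cost. The chlorine was thought to lower the empty orbital of the alkyne and to polarise the triple bond. The alkyne should then react faster than a plain one. N3 was thought to be well matched to C5 electronically. The contact between the chlorine and the aryl ring would work against all this. The forecaster judged the fluorine too remote to change much.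

What should the whole step release? The forecaster reasoned that one alkyne pi bond and the weak azide pi system would give way to two new sigma bonds and a new ring. A strongly exothermic step was expected. The neighbouring chlorine and aryl group were thought to trim that release slightly.

Which number answers the first question? Unless something else is named, an energy here is an electronic energy at ωB97M-V/def2-TZVP on geometries from B3LYP-D3(BJ)/def2-SVP in the gas phase and a barrier is counted from the separated molecules. In the calculation the step carries a barrier of 20.1 kcal/mol in electronic energy above the separated molecules at ωB97M-V/def2-TZVP//B3LYP-D3(BJ)/def2-SVP in the gas phase. The blind forecast of 24.0 kcal/mol for the barrier in electronic energy above the separated molecules at ωB97M-V/def2-TZVP//B3LYP-D3(BJ)/def2-SVP in the gas phase proved 3.9 kcal/mol too high.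

How does that number depend on the method, with the structures left untouched? With the saddle point and the minima on both sides kept as optimised at B3LYP-D3(BJ)/def2-SVP, the barrier in electronic energy above the separated molecules in the gas phase comes to 14.1 kcal/mol at B3LYP-D3(BJ)/def2-SVP, 17.6 kcal/mol at B3LYP-D3(BJ)/def2-TZVP, 19.8 kcal/mol at M06-2X/6-311+G(d,p), 22.8 kcal/mol at M06-2X/def2-TZVP and 20.1 kcal/mol at ωB97M-V/def2-TZVP. Each value can be read against the level that made the geometries. First, in electronic energy in the gas phase, the change from B3LYP-D3(BJ)/def2-SVP to B3LYP-D3(BJ)/def2-TZVP//B3LYP-D3(BJ)/def2-SVP raises the barrier, counted from the separated molecules, by 3.5 kcal/mol. Next, in electronic energy in the gas phase, the change from B3LYP-D3(BJ)/def2-SVP to M06-2X/6-311+G(d,p)//B3LYP-D3(BJ)/def2-SVP raises the barrier, counted from the separated molecules, by 5.7 kcal/mol. Then, in electronic energy in the gas phase, the change from B3LYP-D3(BJ)/def2-SVP to M06-2X/def2-TZVP//B3LYP-D3(BJ)/def2-SVP raises the barrier, counted from the separated molecules, by 8.7 kcal/mol.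

What does a surrounding continuum do? The barrier, counted from the separated molecules, rises by 1.6 kcal/mol on the way from the gas phase into a conductor-like polarizable continuum model of acetonitrile, at B3LYP-D3(BJ)/def2-SVP, in electronic energy. The barrier, counted from the separated molecules, moves by 0.1 kcal/mol on the way from the gas phase into the SMD (solvation model based on density) continuum model of acetonitrile, at B3LYP-D3(BJ)/def2-SVP, in electronic energy: the two values count as about the same. Two further settings complete the set. The barrier, counted from the separated molecules, moves by 0.9 kcal/mol on the way from the gas phase into a conductor-like polarizable continuum model of toluene, at B3LYP-D3(BJ)/def2-SVP, in electronic energy: the two values count as about the same. The barrier, counted from the separated molecules, moves by 0.6 kcal/mol on the way from the gas phase into the SMD (solvation model based on density) continuum model of toluene, at B3LYP-D3(BJ)/def2-SVP, in electronic energy: the two values count as about the same.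

Where does the step lead? The path shows a reaction energy of -70.2 kcal/mol in electronic energy between the minima at the two ends of the path at ωB97M-V/def2-TZVP//B3LYP-D3(BJ)/def2-SVP in the gas phase. It also shows a reaction energy of -67.7 kcal/mol in electronic energy between the minima at the two ends of the path at B3LYP-D3(BJ)/def2-SVP in the gas phase. The two sides show a reaction energy of -74.2 kcal/mol in electronic energy between the separate, relaxed molecules of the two sides at ωB97M-V/def2-TZVP//B3LYP-D3(BJ)/def2-SVP in the gas phase. The blind forecast of -62.0 kcal/mol for the reaction energy in electronic energy between the separate, relaxed molecules of the two sides at ωB97M-V/def2-TZVP//B3LYP-D3(BJ)/def2-SVP in the gas phase proved 12.2 kcal/mol too high.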